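Here are an alcohol and an aldehyde side by side: what does this reaction have to pass through, and how high is the climb?

Let us begin with the groups on the reacting atoms in `C[CH2:8][OH:1].CCC[CH:6]=[O:2]>>C[CH:8]=[O:1].CCC[CH2:6][OH:2]`. C8 carries a methyl group, the oxygen O1, the hydrogen H8 and one further hydrogen. O1 carries H1. On the other partner, C6 carries a propyl chain and one hydrogen, and it is joined to O2 by a double bond. Now read across the arrow. H8-C8 breaks and O1-H1 breaks. H8-C6 forms and H1-O2 forms. C8-O1 rises to a double bond, and C6-O2 drops to a single bond.

As drawn, from left to right, this step is an uncatalysed transfer of two hydrogens from an alcohol to a carbonyl group.

What could one say from the structures alone? The forecaster reasoned that H1 would travel between the two oxygens as a short and cheap proton shift. It expected H8 to carry most of the electronic reorganisation between the two carbons. The forecaster expected H1-O2 to change before H8-C6, since partial protonation of the carbonyl group should make C6 a good acceptor for H8. It expected all of this to happen in a single motion through one transition state. The forecaster judged the exchange to be close to thermoneutral, so the transition state should sit near the middle of the path. The forecaster reasoned that the carbon-to-carbon motion of H8 would be poorly assisted, and it estimated the barrier with that in mind.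

Now let us walk along the path in the calculation. Unless something else is named, barriers are counted from the complex of the two partners and given in electronic energy, in the gas phase, at B3LYP-D3(BJ)/def2-SVP. Bond orders are Wiberg bond orders in the IAO basis.

Where does the transition state lie? The transition state lies at 49% of the stretch of the path in which the bonds change.

The four bonds to look at there are the ones that hold H1 and H8. At 49% of the stretch of the path in which the bonds change, the electronic energy at B3LYP-D3(BJ)/def2-SVP in the gas phase is 30.5 kcal/mol above the complex of the two partners, with H8-C6 at 1.35 Å (bond order 0.46), H1-O2 at 1.19 Å (0.44), H8-C8 at 1.35 Å (0.47), O1-H1 at 1.19 Å (0.43).

Do the bonds change one after the other? The blind forecast that H1-O2 would change before H8-C6 along the path stays open: the calculation does not settle it.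

Next, the position of this saddle point. The blind forecast that the transition state would be central holds: early or late is judged here by the bond orders: on average the four forming and breaking bonds have come 50% of their way at the transition state (early under 40%, late over 60%), which makes it central; the place on the way, in per cent of the stretch, is a second measure.

You also asked about the height of the climb. With the larger basis on the same geometry, the calculation gives a barrier that comes to 34.9 kcal/mol above the complex of the two partners, in electronic energy at ωB97M-V/def2-TZVP//B3LYP-D3(BJ)/def2-SVP in the gas phase. The path itself has a barrier that comes to 30.5 kcal/mol above the complex of the two partners, in electronic energy at B3LYP-D3(BJ)/def2-SVP in the gas phase. The blind forecast of 40.0 kcal/mol for the barrier in electronic energy above the complex of the two partners at B3LYP-D3(BJ)/def2-SVP in the gas phase was 9.5 kcal/mol too high.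

Let us move on along the path and look again at H8-C8 and O1-H1, the two bonds that break. At 74% of the stretch of the path in which the bonds change, the electronic energy at B3LYP-D3(BJ)/def2-SVP in the gas phase is 17.8 kcal/mol above the complex of the two partners, with H8-C6 at 1.12 Å (bond order 0.83), H1-O2 at 0.98 Å (0.72), H8-C8 at 1.71 Å (0.11), O1-H1 at 1.50 Å (0.15).

At 74% of that stretch the path is not yet at its end: the energy there lies 16.8 kcal/mol above the minimum at the product end of the path. The calculation finds a reaction energy that comes to 1.0 kcal/mol between the minima at the two ends of the path, in electronic energy at B3LYP-D3(BJ)/def2-SVP in the gas phase.

And how many stages does the path have? The blind forecast that the path would run in one stage holds: the path runs in one stage.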